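Take the drawing and ask what sits on or next to the reacting atoms: `O=[S@:5]1[CH2:8][CH:2]=[CH:4][C@@H:1](c2ccc(Cl)cc2)[O:9]1>>O=[S:5]=[O:9].Clc1ccc(/[CH:1]=[CH:4]/[CH:2]=[CH2:8])cc1`. As drawn, from left to right, this step is a retro-hetero-Diels-Alder loss of sulfur dioxide from a sultine to a diene.

What do you find on C1? It bears one hydrogen, a para-chlorophenyl group and the ring oxygen O9, and it is drawn as a stereocentre. What stands next to it? That is C4, one end of the ring's C2-C4 double bond. At the other end, C2 is bonded to C8, a methylene group attached directly to the sulfur S5. And what does S5 carry? It is another stereocentre, bonded to C8 and O9, with a doubly bonded oxygen of its own. These atoms make up a six-membered ring: S5, C8, C2, C4, C1 and O9.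

Which bonds change? Two bonds break: C8-S5 and C1-O9. O9-S5 rises to a double bond, giving sulfur dioxide. In the carbon chain, C2-C4 drops to a single bond, and C8-C2 and C4-C1 each rise to a double bond. What is new in the diene? C8 is now a terminal methylene end, and C1 bears its aryl group on a double bond drawn trans.

One level throughout, B3LYP-D3(BJ)/def2-SVP, geometries and harmonic frequencies included; 298.15 K, an ideal gas at 1 atm; in this class one molecule passes through the saddle point; each barrier is taken from the reactant at its lowest located minimum. From electronic to Gibbs free energy a barrier adds three changes: zero-point energy, thermal enthalpy, and entropy times minus the temperature. -2.1 kcal/mol: that is the correction of this step, whose barrier is 16.3 kcal/mol in electronic energy and 14.2 kcal/mol in free energy. Taken alone the entropy term amounts to -0.7 kcal/mol; with one molecule, translation is kept and rotation nearly so, and what changes is vibration. -1.9 kcal/mol is the median correction over 324 of the class's steps, and -2.3 kcal/mol to -1.2 kcal/mol holds four in five of them; the step told here lies inside that range. For a further step of the class: its electronic barrier less 1.9 kcal/mol, margin 0.7 kcal/mol: enough in at least four of five counted steps. Here: 14.4 kcal/mol with the median correction, 14.2 kcal/mol by the calculation: 0.2 kcal/mol apart, inside the margin.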